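In `[CH2:4]=[CH:8][CH2:2][S:7][C:6](=[CH2:9])N(C)C` the carbon C6 carries three things: a dimethylamino group, the terminal methylene C9 through a double bond, and the sulfur S7. The sulfur in turn holds an allyl group, bonded through the methylene C2, which is joined to C8, and C8 is doubly bonded to the terminal methylene C4. In the product `[CH2:2]=[CH:8][CH2:4][CH2:9][C:6](=[S:7])N(C)C` the allyl group sits on carbon. The new bond C9-C4 forms and S7-C2 breaks. As drawn, C6-S7 rises to a double bond and C2-C8 rises to a double bond. In the opposite sense, C9-C6 drops to a single bond and C8-C4 drops to a single bond. The reacting atoms C9, C6, S7, C2, C8 and C4 make up a ring of six atoms at the transition state, and the path followed is the one with the boat shape.

From the structures alone, the forecaster reasoned that the dimethylamino group would push electron density toward C9. It thought that the bond from sulfur to the allyl carbon should be weak and stretch easily, so S7-C2 was expected to change before C9-C4. The forecaster argued that the nitrogen lone pair would stabilise the emerging thioamide, and it reasoned that both effects should bring the barrier down. The boat shape was expected to add some cost again. The forecaster inferred that the new carbon-carbon bond would still be long at the saddle point, so the transition state should come early on the path. It pictured one transition state and expected no intermediate, so that the bonds would change in one stage.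

Two conventions are needed for the walk along the path. For the energies, barriers are counted from the minimum at the reactant end of the path; unless something else is named they are given in electronic energy, in the gas phase, at B3LYP-D3(BJ)/def2-SVP. For the bonds, the bond orders are of Wiberg's kind, in the IAO basis.

The place to look on the way up is the pair of atoms C9 and C4 across the ring, beside the sulfur and its allyl carbon: 25% into the stretch of the path in which the bonds change, the electronic energy at B3LYP-D3(BJ)/def2-SVP in the gas phase stands at 9.8 kcal/mol above the minimum at the reactant end of the path; C9-C4 is 2.72 Å long (bond order 0.06), S7-C2 is 2.01 Å long (0.83). Next comes the top of the path. Its position is fixed by the calculation: the transition state lies at 54% of the stretch of the path in which the bonds change. Regarding that position, the blind forecast that the transition state would be early does not hold: judged by how far the bond changes have come, the transition state is central. The saddle point stands for an 18.1 kcal/mol barrier in electronic energy above the minimum at the reactant end of the path at B3LYP-D3(BJ)/def2-SVP in the gas phase. A single-point energy on the same geometry yields a 26.0 kcal/mol barrier in electronic energy above the minimum at the reactant end of the path at ωB97M-V/def2-TZVP//B3LYP-D3(BJ)/def2-SVP in the gas phase. On the height of the climb, the blind forecast of 22.0 kcal/mol for the barrier in electronic energy above the minimum at the reactant end of the path at B3LYP-D3(BJ)/def2-SVP in the gas phase came out 3.9 kcal/mol too high.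

How do the two bonds share the stretch? In the calculation, S7-C2 reaches half of its change at 53% of the stretch of the path in which the bonds change, and C9-C4 reaches half of its change at 62% of that stretch. Turning to the sequence: the blind forecast that S7-C2 would change before C9-C4 along the path has the numbers leaning in its favour: they put S7-C2 ahead, though not by enough on every measure for a firm call. The forecast that the path would run in one stage holds: along the path the bonds change in one stage.

What remains is the product end, where the same two distances are worth reading once again: 98% into the stretch of the path in which the bonds change, the electronic energy at B3LYP-D3(BJ)/def2-SVP in the gas phase stands at 5.5 kcal/mol below the minimum at the reactant end of the path; C9-C4 is 1.61 Å long (bond order 0.93), S7-C2 is 2.77 Å long (0.05).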